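`C[C:8](C)=[N:7][C:9](=O)[O:1]N`

Two methyl groups sit on C8, and a double bond joins C8 to N7. The neighbour of N7 on its other side is C9, a carbonyl carbon whose remaining single bond goes to O1, and O1 in turn carries an amino group through an oxygen-nitrogen bond. The step as drawn is `C[C:8](C)=[N:7][C:9](=O)[O:1]N>>C[C:8](C)([N:7]=[C:9]=O)[O:1]N`. The steps of its class are taken from two public data sets and computed anew: those in which the same pattern of bonds between the same elements forms, breaks and changes in order.

The reactant is a neutral molecule with no formal charges, an imine of acetone whose nitrogen bears the carbonyl group, and that carbonyl group ends in the aminooxy group. The reacting atoms lie along one chain as drawn, in the sequence C8, N7, C9, O1, with the two methyl groups at one end and the amino group at the other. One molecule goes in and one comes out, so the step is an isomerisation. One bond forms and one breaks, and both of them involve O1: C9-O1 breaks, and C8-O1 forms between the two ends of the chain. The amino group stays on O1 and goes with it from one carbon to the other. Between these ends, C8-N7 drops to a single bond and C9-N7 rises to a double bond. At the saddle point the reacting atoms form a ring of four atoms, made up of C8, N7, C9 and O1. The product has a new isocyanate group: C9 now bears double bonds to N7 and to its oxygen, and C8 now bears the aminooxy group beside its two methyl groups and N7.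

On geometries from B3LYP-D3(BJ)/def2-SVP throughout: electronic energies in the gas phase, with barriers from the minimum at the reactant end of the path. This step's barrier is 38.5 kcal/mol at B3LYP/def2-SVP and 37.5 kcal/mol at B3LYP-D3(BJ)/def2-SVP: it moves by -1.0 kcal/mol. For that change the class's median is -0.7 kcal/mol over 72 steps computed alike; eight of ten lie between -1.3 kcal/mol and -0.2 kcal/mol; this step lies inside that span. Add the class's median to a barrier at B3LYP/def2-SVP: in eight of ten or more of these steps the sum lay within 0.6 kcal/mol of the barrier at B3LYP-D3(BJ)/def2-SVP; on a next step of the class allow for as much. On this step itself 38.5 kcal/mol with the median added gives 37.8 kcal/mol, 0.3 kcal/mol from the 37.5 kcal/mol at B3LYP-D3(BJ)/def2-SVP: within that allowance; without the median added the miss is 1.0 kcal/mol; this step is itself among the 72 steps counted.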